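`C[SiH:3](C)[O:1]/[CH:6]=[CH:5]\[CH:4]=[N:2]\c1ccc(Br)cc1`

Take the two bonds at stake, N2-Si3 and O1-Si3, and read them in the reaction as drawn: `C[SiH:3](C)[O:1]/[CH:6]=[CH:5]\[CH:4]=[N:2]\c1ccc(Br)cc1>>C[SiH:3](C)[N:2](c1ccc(Br)cc1)/[CH:4]=[CH:5]\[CH:6]=[O:1]`. The step drawn here, read from left to right, is a 1,5-shift of a silyl group from oxygen to nitrogen.

What is the reactant? It is an open chain of five heavy atoms, O1, C6, C5, C4 and N2, and you can walk along it from end to end. O1 carries the silyl group through O1-Si3 and has a single bond to C6. C6 has a double bond to C5, C5 has a single bond to C4, and C4 has a double bond to N2. C4, C5 and C6 each carry one hydrogen. As drawn, O1 and C4 stand cis across C5-C6.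

What sits at the nitrogen end? N2 carries a para-bromophenyl group and has no bond to silicon in the reactant. And at silicon? Si3 carries two methyl groups and one hydrogen, and all three stay on it from one side of the arrow to the other. Neither structure has a formal charge.

Which bonds change? N2-Si3 forms and O1-Si3 breaks. Along the chain, in the same step, C4-C5 rises to a double bond and C6-O1 rises to a double bond, while N2-C4 drops to a single bond and C5-C6 drops to a single bond.

What is new in the product? N2 now bears the silyl group, the para-bromophenyl group and C4, and O1 is bonded to C6 alone, as the oxygen of an aldehyde. As drawn, N2 and C6 stand cis across C4-C5.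

Counted from the reactant at its lowest located minimum: electronic energies, gas phase, geometries from B3LYP-D3(BJ)/def2-SVP throughout. This step's barrier is 9.5 kcal/mol at B3LYP/def2-SVP and 7.7 kcal/mol at B3LYP-D3(BJ)/def2-SVP: it moves by -1.8 kcal/mol. In its class, 45 steps computed alike, the same change comes to -1.5 kcal/mol in the median and to between -3.9 kcal/mol and -0.8 kcal/mol in eight of ten: this step lies inside that span. Add the class's median to a barrier at B3LYP/def2-SVP: in eight of ten or more of these steps the sum lay within 2.4 kcal/mol of the barrier at B3LYP-D3(BJ)/def2-SVP; on a next step of the class allow for as much. On this step itself 9.5 kcal/mol with the median added gives 8.0 kcal/mol, 0.3 kcal/mol from the 7.7 kcal/mol at B3LYP-D3(BJ)/def2-SVP: within that allowance; without the median added the miss is 1.8 kcal/mol; this step is itself among the 45 steps counted.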